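The reaction as drawn is `BrC1(Br)CC(=[S:5])C1.C1CC1[C:6](=[O:8])[O:4][OH:3]>>BrC1(Br)CC(=[S:5]=[O:3])C1.C1CC1[C:6]([OH:8])=[O:4]`. One reactant, `[S:5]=C1CC(Br)(Br)C1`, is a four-membered carbon ring with two bromine atoms on one carbon. Sulfur S5 is doubly bonded to the ring carbon opposite, and a methylene group stands on either side between these two carbons. The other reactant, `[O:8]=[C:6]([O:4][OH:3])C1CC1`, has a cyclopropyl group on C6, which also bears the doubly bonded O8 and the peroxide oxygen O4. O4 is joined to O3, and O3 bears H3. Two bonds form, S5-O3 and H3-O8, and two break, O3-O4 and O3-H3. C6-O8 drops to a single bond and O4-C6 rises to a double bond.

The step drawn here, read from left to right, is an oxidation of a thiocarbonyl compound at sulfur to a sulfine (a thiocarbonyl oxide) by a peracid.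

From the structures one would expect the soft, polarizable sulfur S5 to attack O3 and to push its lone pair into the weak peroxide bond. The forecaster reasoned that the two bromines should dampen S5 only slightly through the saturated bonds. The forecaster concluded that the barrier should be low, and it expected a value under that of a plain dialkyl sulfide. For the reaction energy, the forecaster reasoned that a weak oxygen-oxygen single bond would be traded for a strong sulfur-oxygen bond, and it expected a strongly downhill step.

For what follows, unless the sentence names something else, read every energy as electronic energy at ωB97M-V/def2-TZVP on geometries from B3LYP-D3(BJ)/def2-SVP in the gas phase and every barrier as measured from the separated molecules. Starting from the bare electronic energy, the calculation finds an 18.8 kcal/mol barrier above the separated molecules, in electronic energy at ωB97M-V/def2-TZVP//B3LYP-D3(BJ)/def2-SVP in the gas phase. The blind forecast of 11.0 kcal/mol for the barrier in electronic energy above the separated molecules at ωB97M-V/def2-TZVP//B3LYP-D3(BJ)/def2-SVP in the gas phase proved 7.8 kcal/mol too low.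

The next kind of energy brings an 18.0 kcal/mol barrier above the separated molecules, in electronic energy with zero-point energy at ωB97M-V/def2-TZVP//B3LYP-D3(BJ)/def2-SVP in the gas phase. The enthalpy of activation is the heat content of the saddle point minus that of the reactants, with zero-point and thermal vibrational energy included. For this quantity the step has an 18.2 kcal/mol barrier above the separated molecules, in enthalpy at ωB97M-V/def2-TZVP//B3LYP-D3(BJ)/def2-SVP in the gas phase. Thermal free energy then brings a 28.7 kcal/mol barrier above the separated molecules, in free energy (harmonic, 1 atm) at ωB97M-V/def2-TZVP//B3LYP-D3(BJ)/def2-SVP in the gas phase. A separate treatment of the low modes gives a 30.9 kcal/mol barrier above the separated molecules, in free energy (low modes after Grimme, 1 atm) at ωB97M-V/def2-TZVP//B3LYP-D3(BJ)/def2-SVP in the gas phase. The other standard state gives a 26.8 kcal/mol barrier above the separated molecules, in free energy (harmonic, 1 M) at ωB97M-V/def2-TZVP//B3LYP-D3(BJ)/def2-SVP in the gas phase. With the low modes treated separately, that standard state gives a 29.0 kcal/mol barrier above the separated molecules, in free energy (low modes after Grimme, 1 M) at ωB97M-V/def2-TZVP//B3LYP-D3(BJ)/def2-SVP in the gas phase.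

All of these figures count from the separated molecules. The two molecules can also meet in a complex, and the count can start there. This second zero yields a 24.5 kcal/mol barrier above the complex of the two partners, in electronic energy at ωB97M-V/def2-TZVP//B3LYP-D3(BJ)/def2-SVP in the gas phase. Beside it stands a 23.4 kcal/mol barrier above the complex of the two partners, in free energy (harmonic, 1 atm) at ωB97M-V/def2-TZVP//B3LYP-D3(BJ)/def2-SVP in the gas phase. Counted from the complex of the two partners the barrier in electronic energy at B3LYP-D3(BJ)/def2-SVP in the gas phase is 10.7 kcal/mol higher than counted from the separated molecules. The depth of the complex is no sharp number here: in a double-zeta basis close partners borrow each other's basis functions, and that lowers both the complex and the transition state by a few kcal/mol against the separated molecules.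

The reaction has a -45.8 kcal/mol reaction energy between the separate, relaxed molecules of the two sides, in electronic energy at ωB97M-V/def2-TZVP//B3LYP-D3(BJ)/def2-SVP in the gas phase. The blind forecast of -58.0 kcal/mol for the reaction energy in electronic energy between the separate, relaxed molecules of the two sides at ωB97M-V/def2-TZVP//B3LYP-D3(BJ)/def2-SVP in the gas phase proved 12.2 kcal/mol too low. The path has a -52.1 kcal/mol reaction energy between the minima at the two ends of the path, in electronic energy at ωB97M-V/def2-TZVP//B3LYP-D3(BJ)/def2-SVP in the gas phase. The path also has a -40.7 kcal/mol reaction energy between the minima at the two ends of the path, in electronic energy at B3LYP-D3(BJ)/def2-SVP in the gas phase.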